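Bonds to track in `c1(O)ccc2c([C@@H](C[N:3](Cc3ccc(cc3)-c3ccccc3)C2)O)c1.C(=C)[CH2:4][Br:9]>>C=C[CH2:4][N@+:3]1(Cc2ccc(-c3ccccc3)cc2)Cc2ccc(O)cc2[C@H](O)C1.[Br-:9]`: N3-C4 forms and C4-Br9 breaks. In kind, the step is a substitution of halide by a tertiary amine. Reading the structures: N3 carries three carbon groups in the substrate and four in the product, where it bears a formal positive charge. C4 is the methylene carbon of the allyl bromide, bonded to Br9 on the left and to N3 on the right. Br9 appears on the right as bromide, so two neutral reactants give two charged products.

Note to self: one saddle point, several correct numbers called the barrier. How high is it? Which kind of energy does a given number belong to? And from which zero is it counted, the two molecules apart or the two as a pair?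

Before any value, the convention: gas-phase electronic energy is meant, measured from the isolated molecules, where nothing else is named. The origin of both geometries and energies is a neural network potential named OrbMol v2. The saddle point has a barrier of 21.8 kcal/mol in electronic energy above the separated molecules. The barrier belongs to a single initial conformer.

Next, the kind of energy. The treatment of low modes after Grimme places each vibration's entropy between that of a harmonic oscillator and that of a free rotor, the softer the vibration the closer to the rotor, with zero-point energy and enthalpy kept harmonic. In free energy (low modes after Grimme, 298 K, 1 atm), the barrier from the separate molecules lies 15.4 kcal/mol above its value in electronic energy. The calculation then gives a barrier of 37.2 kcal/mol in free energy above the separate molecules.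

Next, the zero of the count. The two molecules also sit together as a pair on the reactant side, and that minimum serves as a zero of its own. Counting from the complex of both partners instead of the separated molecules puts 7.7 kcal/mol on the electronic barrier. The saddle point, on this count, has a barrier of 29.5 kcal/mol in electronic energy above the two partners' complex. Its free-energy counterpart is a barrier of 31.7 kcal/mol in free energy above the complex of both partners. The potential imitates ωB97M-V/def2-TZVPD.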